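`CCC(=O)[C:5]([CH-:1][N+:9](C)=[CH2:6])=[C:7](C)[CH3:4]`

The bond to make is H4-C6 and the bond to break is H4-C4, as drawn in `CCC(=O)[C:5]([CH-:1][N+:9](C)=[CH2:6])=[C:7](C)[CH3:4]>>CCC(=O)/[C:5](=[CH:1]/[N:9](C)[CH3:6])[C:7](C)=[CH2:4]`. The step drawn here, read from left to right, is a [1,6] shift of hydrogen from a methyl group, cis to the dipole on the far carbon of the vinyl group, to the methylene end of a vinyl azomethine ylide, giving an N-methyl-1-aminodiene.

Read the left side atom by atom. N9 carries the formal plus charge and a methyl group, and it is double-bonded to C6, the methylene carbon. C1 carries the formal minus charge and stands between N9 and C5. C5 holds the ketone, with an ethyl group on the carbonyl carbon, and is double-bonded to C7. C7 carries two methyl groups, and C4 is one of them; H4 is one of the three hydrogens on C4. So the chain that runs from C4 through C7, C5, C1 and N9 to C6 has six heavy atoms in it, and H4 has to travel from one end of that chain to the other.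

The right side shows what else has to give. C4-C7 rises to a double bond and C5-C1 rises to a double bond, while C7-C5 drops to a single bond and N9-C6 drops to a single bond. C4 ends up as a methylene end on C7, C6 ends up as a methyl group on N9, and both formal charges are gone. The ethyl ketone on C5, the second methyl group on C7 and the methyl group on N9 are carried through unchanged, as drawn.

For the heights along this route we turn to the calculation. Energies are given in electronic energy at B3LYP-D3(BJ)/def2-SVP in the gas phase and a barrier is counted from the minimum at the reactant end of the path, unless something else is named. Bond orders are Wiberg bond orders in the IAO basis.

The atoms to watch along the path are H4, C4 and C6. 2% of the way along the stretch of the path in which the bonds change, the electronic energy at B3LYP-D3(BJ)/def2-SVP in the gas phase lies 1.0 kcal/mol above the minimum at the reactant end of the path; H4-C6 measures 2.03 Å (bond order 0.08), H4-C4 measures 1.13 Å (0.85).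

How high must the energy stand to pass H4 from C4 to C6? The calculation gives a 3.0 kcal/mol barrier at B3LYP-D3(BJ)/def2-SVP in the gas phase, in electronic energy, above the minimum at the reactant end of the path for this step. Beside it stands a 7.0 kcal/mol barrier at ωB97M-V/def2-TZVP//B3LYP-D3(BJ)/def2-SVP in the gas phase, in electronic energy, above the minimum at the reactant end of the path.

Where along the stretch does the transfer of H4 reach its transition state? The transition state lies at 47% of the stretch of the path in which the bonds change.

How far have the changes around H4 come at that transition state? Judged by how far the bond changes have come at the transition state, 31% on average (under 40% early, over 60% late), the transition state is early; the per cent of the stretch says where it lies on the way, which is another measure.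

Look again at H4 between C4 and C6. 49% of the way along the stretch of the path in which the bonds change, the electronic energy at B3LYP-D3(BJ)/def2-SVP in the gas phase lies 3.0 kcal/mol above the minimum at the reactant end of the path; H4-C6 measures 1.52 Å (bond order 0.36), H4-C4 measures 1.28 Å (0.57). The path goes on beyond the point at 49% of that stretch: the energy there is still 30.0 kcal/mol above the minimum at the product end of the path. In the calculation, the step as drawn has a -27.0 kcal/mol reaction energy at B3LYP-D3(BJ)/def2-SVP in the gas phase, in electronic energy, between the minima at the two ends of the path.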